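The account starts at the reactant end of the path, before any bond has started to change. The whole step is drawn as `C/[C:4](c1ccc([N+](=O)[O-])cc1)=[S+:2]\[O-:3].FC(F)(F)[C:1]#[C:6]C(F)(F)F>>C[C@:4]1(c2ccc([N+](=O)[O-])cc2)[S:2][O:3][C:6](C(F)(F)F)=[C:1]1C(F)(F)F`. The step drawn here, read from left to right, is a 1,3-dipolar cycloaddition of a sulfine (a thiocarbonyl oxide) to an alkyne.

The sulfine is built around a chain of three atoms, C4, S2 and O3: C4 is double-bonded to S2, and S2 is singly bonded to O3. S2 carries a formal positive charge and O3 a formal negative charge. C4, the carbon end of this chain, bears a methyl group and a phenyl ring with a nitro group para to the point of attachment. The alkyne is a chain of four carbons: C1 and C6 are joined by a triple bond, and each of them bears one trifluoromethyl group. The two ends of the alkyne are alike as drawn, and the labels C1 and C6 serve to tell them apart.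

Two bonds form in this step, and both join the two molecules: C4-C1 links the carbon end of the sulfine to one alkyne carbon, and O3-C6 links its oxygen end to the other. Nothing between the labelled atoms breaks. C4-S2 drops to a single bond. C1-C6, a triple bond in the alkyne, is a double bond in the product. S2-O3 is drawn as a single bond on both sides, and the formal charges on S2 and O3 are absent from the product.

The product holds one new five-membered ring, running from C4 through S2, O3, C6 and C1 and back to C4. C4 now has four different neighbours, the methyl group, the nitrophenyl ring, S2 and C1, and it is drawn with a defined configuration. The trifluoromethyl groups stay on C1 and C6, the two carbons of the ring's double bond. At the reacting atoms, then, C4 bears the methyl group and the nitrophenyl ring, C1 and C6 bear one trifluoromethyl group each, and S2 and O3 bear no substituent. At the saddle point the reacting atoms C4, S2, O3, C6 and C1 form a ring of five atoms.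

A bond's progress is the share made of its change in Wiberg bond order from end to end of the path; the energies, electronic, in the gas phase, at B3LYP-D3(BJ)/def2-SVP, count from the complex of the two partners. The barrier comes to 14.7 kcal/mol, the reaction energy to -52.9 kcal/mol. At the saddle point C4-C1 measures 2.42 Å (bond order 0.24) and O3-C6 measures 1.98 Å (bond order 0.36). At the saddle point the two forming bonds have come 28% of their way on the mean; its class, 405 steps computed alike, has a median of 30%, with eight of ten from 28% to 31%: this step lies at the lower edge of that span, within a point of its end. Halved at the median of their reaction energies, -57.5 kcal/mol, these steps show a median of 29% at the saddle points of the more downhill half and of 30% in the other half: within a point of each other: in this class the two halves do not part; this step is of the less downhill half. Beside two other classes computed alike, from the most downhill on, each with its median reaction energy and the median of how far the bonds have come at its saddle points: this step's own class, 405 steps: -57.5 kcal/mol, 30%; 94 steps of the kind a six-electron ring closure of a dienylketene to a cyclohexa-2,4-dienone: -28.2 kcal/mol, 28%; 90 steps of the kind a retro-Diels-Alder loss of an alkyne from a 7-oxanorbornadiene to a furan: +11.2 kcal/mol, 60%. On a next step of this step's class allow for 2 points to either side of the class's median: eight of ten or more of its steps lie within that. A basis as small as def2-SVP describes oxidised sulfur poorly. On the same geometries the more reliable ωB97M-V/def2-TZVP gives this step a barrier of 20.9 kcal/mol and a reaction energy of -47.5 kcal/mol. At ωB97M-V/def2-TZVP the median reaction energy for this step's class would be about -50 kcal/mol in place of -57.5 kcal/mol.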